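Bonds to make and break in `CS[C:8](=[S:3])[O:5][C@H:7](C(=O)C(F)(F)F)[CH3:4]>>CS[C:8]([SH:3])=[O:5].O=C(C(F)(F)F)[CH:7]=[CH2:4]`, by label: H4-S3 to make, H4-C4 and C7-O5 to break. As drawn, from left to right, this step is a Chugaev elimination.

The reactant `CS[C:8](=[S:3])[O:5][C@@H:7]([CH3:4])C(=O)C(F)(F)F` is a single molecule. Its C8 carries three things: a methylthio group, the doubly bonded sulfur S3, and O5. O5 is the single link from C8 to C7. C7 is a stereocentre as drawn, and it holds a hydrogen, a trifluoroacetyl group and the methyl carbon C4. H4 is one of the three hydrogens on C4. The sulfur that receives it is joined to O5 through C8 alone.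

Note the count: one bond forms, two bonds break, and three more change order. H4 passes from C4 to S3, as H4-C4 breaks and H4-S3 forms. C7-O5 breaks, and the molecule comes apart into two fragments. At the saddle point the reacting atoms H4, S3, C8, O5, C7 and C4 form a ring of six atoms, and the trifluoroacetyl carbonyl group there is s-cis to the forming C4-C7 double bond.

The fragment holding C8 is `CS[C:8](=[O:5])[SH:3]`: O5-C8 rises to a double bond, C8-S3 drops to a single bond, and S3 now bears the former H4, while the methylthio group stays on C8. The other fragment is `[CH2:4]=[CH:7]C(=O)C(F)(F)F`: C4-C7 rises to a double bond, which leaves C4 as a terminal methylene and C7 with its hydrogen and the trifluoroacetyl group.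

Barriers from the reactant at its lowest located minimum, in electronic energy, in the gas phase, on geometries optimised at B3LYP-D3(BJ)/def2-SVP. Between B3LYP-D3(BJ)/def2-SVP and B3LYP-D3(BJ)/def2-TZVP this step's barrier moves by -1.0 kcal/mol: from 35.9 kcal/mol to 34.9 kcal/mol. The class's own record, 73 steps computed alike: a median move of -1.6 kcal/mol, eight of ten from -2.3 kcal/mol to -0.9 kcal/mol: this step lies inside that span. A next step of this class computed alike: its barrier at B3LYP-D3(BJ)/def2-SVP plus the class's median, give or take 0.7 kcal/mol, is what to expect at B3LYP-D3(BJ)/def2-TZVP: it held in eight of ten or more of these steps. For this step the sum is 34.3 kcal/mol and the barrier at B3LYP-D3(BJ)/def2-TZVP 34.9 kcal/mol: 0.6 kcal/mol apart, within the allowance; with nothing added the two barriers lie 1.0 kcal/mol apart; this step is one of the 73 steps counted. This step's barrier is better taken from ωB97M-V/def2-TZVP, which on the same geometries gives 43.8 kcal/mol.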